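The bonds to be made and broken are read from the labels of the reaction as drawn: `C[C:10]1=[C:6](C=O)[C@H:11]2[C:2](C(F)(F)F)=[CH:8][C@@H:3]1[C:5](=O)[O:1]2>>O=[C:5]=[O:1].C[c:10]1[cH:3][cH:8][c:2](C(F)(F)F)[cH:11][c:6]1C=O`. As drawn, from left to right, this step is a retro-Diels-Alder loss of carbon dioxide from the bicyclic adduct of a 2-pyrone and an alkyne.

C3-C5 and C11-O1 are the two bonds that break, and no new bond joins two atoms that stand apart in the reactant. The reactant, `C[C:10]1=[C:6](C=O)[C@@H:11]2[O:1][C:5](=O)[C@H:3]1[CH:8]=[C:2]2C(F)(F)F`, is a single bicyclic lactone. A six-membered carbocycle with two drawn double bonds is spanned by a bridge of one carbonyl carbon and one oxygen. C3 and C11 are the bridgehead carbons, each bearing one hydrogen and each a stereocentre as drawn. C3-C5 ties the carbonyl carbon of the bridge to one bridgehead, and C11-O1 ties the bridge oxygen to the other. On the product side the bridge is a separate molecule, carbon dioxide, `O=[C:5]=[O:1]`, and O1-C5 rises to a double bond there. The six carbons of the carbocycle form the benzene ring of the second product, `C[c:10]1[cH:3][cH:8][c:2](C(F)(F)F)[cH:11][c:6]1C=O`, an aromatic aldehyde. C3-C8, C3-C10, C2-C11 and C11-C6, drawn single in the reactant, gain double-bond character. C8-C2 and C10-C6, drawn double in the reactant, are bonds of the benzene ring in the product. C2 bears the trifluoromethyl group, C6 the formyl group and C10 the methyl group.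

In this class one molecule becomes two; geometries, harmonic frequencies and energies are all computed at B3LYP-D3(BJ)/def2-SVP in the gas phase; both reaction energies are taken between the separate, relaxed molecules of the two sides, the reactant side's energy being taken off the product side's; free energies are for ideal gases at 298.15 K, each species at 1 atm. This step has an electronic reaction energy of -45.5 kcal/mol; in free energy it stands at -59.2 kcal/mol: a correction of -13.7 kcal/mol. -12.4 kcal/mol is the entropy term by itself: splitting one molecule into two trades vibration for translation and rotation; the remaining -1.3 kcal/mol of the correction comes from zero-point energy and thermal enthalpy. Across all classes, over 8,144 computed steps in which one molecule becomes two (none larger than 24 non-hydrogen atoms), -15.1 kcal/mol is the median correction, and from -17.1 kcal/mol to -13.3 kcal/mol lie four in five; a step of an unknown class can go by this: take 15.1 kcal/mol off its electronic reaction energy, give or take 2.0 kcal/mol. That margin comes from the steps counted, most of which lose a small molecule, and does not hold for every class: many steps that split a molecule take off about 18 kcal/mol. Narrowed to this class (367 counted steps) the median correction is -13.5 kcal/mol and four in five fall between -14.4 kcal/mol and -12.9 kcal/mol; this step's own correction lies inside that range. With the class known, take 13.5 kcal/mol off a further step's electronic reaction energy to get the one in free energy, with a margin of 0.9 kcal/mol, that range's farthest reach from its median; the margins told here describe the correction's spread, not the reaction energy's accuracy. This step by the coarser rule: -60.6 kcal/mol, against -59.2 kcal/mol from the calculation, a gap of 1.4 kcal/mol, inside that rule's margin of 2.0 kcal/mol. The class's rule on this step: -45.5 kcal/mol less 13.5 kcal/mol gives -59.0 kcal/mol, 0.2 kcal/mol from the computed -59.2 kcal/mol, inside the class's margin of 0.9 kcal/mol; on this step the class's rule is the closer of the two.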